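One bond has to be made and one broken in `Brc1ccc(/[N:3]=[CH:4]/[O:7][c:8]2ccccc2)cc1>>Brc1ccc([N:3]([CH:4]=[O:7])[c:8]2ccccc2)cc1`. C8-N3 forms. C8-O7 breaks.

The step drawn here, read from left to right, is a Chapman rearrangement.

What is the starting molecule? It is a neutral compound with two six-membered benzene rings, joined by a chain of three atoms. N3 stands on one ring, and that ring carries a bromine atom para to N3. N3 is double-bonded to C4. C4 bears one hydrogen and is singly bonded to O7. O7 is joined to C8, a carbon of the other ring, and that ring carries no further substituent.

Where do the reacting atoms lie? Four atoms carry labels, and they form the unbranched sequence N3, C4, O7, C8. N3 and C8 stand at its two ends, with no bond between them in the reactant.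

Which other bonds change? O7-C4 rises to a double bond, and C4-N3 drops to a single bond. The hydrogen on C4 appears on that same carbon on both sides of the arrow. The bromine atom and the bonds within the two rings stand on no list of change.

What is new in the product? It is a neutral formamide. The new C8-N3 bond gives N3 three carbon neighbours: C4 and one carbon of each ring. O7 now bears C4 alone, as a carbonyl oxygen.

Is anything gained or lost? Reactant and product hold the same atoms, so the two are isomers, and no second molecule enters or leaves on either side of the arrow.

B3LYP-D3(BJ)/def2-SVP, gas phase, for energies, geometries and harmonic frequencies alike; in this class one molecule passes through the saddle point, and both barriers count from the reactant at its lowest located minimum. Added here is the change in zero-point energy, the energy that a molecule's vibrations keep even at absolute zero. The barrier goes from 44.8 kcal/mol in electronic energy to 43.1 kcal/mol with zero-point energy: by -1.7 kcal/mol. 127 reactions of the class are counted: their median correction is -1.7 kcal/mol, and four of five run from -1.9 kcal/mol to -1.4 kcal/mol. Taking 1.7 kcal/mol off the electronic barrier of each of these reactions gave the one with zero-point energy to within 0.3 kcal/mol in at least four cases in five: the margin to keep. For this reaction the median correction gives 43.1 kcal/mol, the computed barrier 43.1 kcal/mol: a gap of 0.0 kcal/mol, inside the margin.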